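I start with what the forecaster had. It could see the structures, the bonds that change, the level and the medium. It could see no number from the calculation. The reaction as drawn is `COC(=O)[C:5]#[N+:1][N-:8]C.CN(C)C(=O)[C:4]#[CH:2]>>COC(=O)[c:5]1[n:1][n:8](C)[cH:2][c:4]1C(=O)N(C)C`.

As drawn, from left to right, this step is a 1,3-dipolar cycloaddition of a nitrile imine to an alkyne.

Partner A is `C[N-:8][N+:1]#[C:5]C(=O)OC`, which bears N1, C5 and N8, and partner B is `[CH:2]#[C:4]C(=O)N(C)C`, which bears C2 and C4.

I read the drawing first. C5 carries the ester group. N8 carries a methyl group. N1 stands between them. C4 carries the dimethylamide group, and C2 is the terminal alkyne carbon with its hydrogen. Two bonds must form: C5-C4 and N8-C2. The product ring has five atoms: C5, N1, N8, C2 and C4. The ester group and the dimethylamide group end up on neighbouring ring carbons. That much I can commit to from the drawing alone.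

Now the forecaster's line of thought. The forecaster reasoned that the ester group would pull electron density from C5 and leave N8 as the most nucleophilic end of partner A. It expected the dimethylamide group to polarise the alkyne and make C2 the electrophilic end. The forecaster reasoned that the main stabilising interaction should run from N8 into C2. It concluded that N8-C2 should be clearly more developed than C5-C4 at the transition state. The forecaster judged that a reactive dipole and an activated alkyne should face an easy electronic climb. It reasoned that the free energy barrier would come mainly from the entropic cost of bringing two molecules together. The forecaster expected both new bonds to be still long next to their final values. It concluded that the transition state should come early on the path.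

Now the calculation, one item at a time. I take the geometry before the energy, and I begin with the contact at the ester-bearing carbon. The optimised structure has C5-C4 measuring 2.36 Å at the transition state. The forecast of 2.48 Å for C5-C4 came out 0.12 Å too long, which counts as a hit.

Next I go to the contact at the nitrogen end. Here the saddle point shows N8-C2 measuring 2.35 Å. The forecast of 2.20 Å for N8-C2 came out 0.15 Å too short, which counts as a hit.

I want the final values beside these. The finished ring has C5-C4 measuring 1.43 Å at the product end of the path and N8-C2 measuring 1.36 Å. The saddle point carries a single imaginary frequency of 347i cm-1, and the path runs in one stage.

Now I need energies. Energies are given in free energy (low modes after Grimme, 1 atm) at ωB97M-V/def2-TZVP//B3LYP-D3(BJ)/def2-SVP in the gas phase and a barrier is counted from the separated molecules, unless something else is named. How high is the climb? The calculation gives a barrier of 18.5 kcal/mol in free energy (low modes after Grimme, 1 atm) above the separated molecules at ωB97M-V/def2-TZVP//B3LYP-D3(BJ)/def2-SVP in the gas phase. The blind forecast of 17.0 kcal/mol for the barrier in free energy (low modes after Grimme, 1 atm) above the separated molecules at ωB97M-V/def2-TZVP//B3LYP-D3(BJ)/def2-SVP in the gas phase came out 1.5 kcal/mol too low, which counts as a hit.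

What does the climb consist of? I pull the two partners apart at the saddle point and look at each one. The electronic distortion energy of partner A at B3LYP-D3(BJ)/def2-SVP in the gas phase, 11.2 kcal/mol, is larger than that of partner B, 4.8 kcal/mol. Set against this stands an electronic interaction energy of -16.1 kcal/mol between the two distorted partners at the transition state at B3LYP-D3(BJ)/def2-SVP in the gas phase. Which orbital pairing should I look at? The gap from the HOMO of partner A to the LUMO of partner B at B3LYP-D3(BJ)/def2-SVP, 5.6 eV, and the gap from the HOMO of partner B to the LUMO of partner A at B3LYP-D3(BJ)/def2-SVP, 5.6 eV, are about the same. I also want the far end of the step. There the calculation has a reaction energy of -96.6 kcal/mol in free energy (low modes after Grimme, 1 atm) between the separate, relaxed molecules of the two sides at ωB97M-V/def2-TZVP//B3LYP-D3(BJ)/def2-SVP in the gas phase.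

One question remains: how far have the bonds come? By bond order is meant the Wiberg bond order in the IAO basis, by charge the IAO charge, at B3LYP-D3(BJ)/def2-SVP. At the saddle point I find C5-C4 with a bond order of 0.20 at the transition state and N8-C2 with a bond order of 0.21. The bonds of the partners themselves stand at N1-N8 with a bond order of 1.51, C5-N1 with a bond order of 2.04 and C4-C2 with a bond order of 2.60. Charge moves as well: partner A has given up 0.06 e of charge at the transition state, and partner B has taken up 0.06 e of charge at the transition state. Now I put the progress of the new bonds into one figure. On average the two forming bonds stand at 16% of their change in bond order at the transition state, and the calculation assigns a synchronicity of 0.99 at the transition state. N8-C2 and C5-C4 are about equally far along at the transition state. The forecast that N8-C2 would be clearly more developed than C5-C4 does not hold. As for where the saddle point lies on the path, the blind forecast that the transition state would be early holds: the saddle point is early.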